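A: Start from the drawn reactant, `N[c:9]1[cH:8][nH][nH:6][c:3]1=[O:1]`. It is a five-membered ring. C3 carries the carbonyl oxygen O1 and is bonded to N6 and to C9. C9 bears the amino group and is bonded to C8. C8 carries a hydrogen and is bonded to the other ring nitrogen, which in turn is bonded to N6.

B: And the product?

A: `N[C:9](=[C:3]=[O:1])[CH:8]1N[NH:6]1`. Bond N6-C3 breaks and bond N6-C8 forms. N6, C8 and the other nitrogen then make a three-membered ring, attached through C8 to C9. C3 stays bonded to C9 and O1 only, drawn with a double bond on each side.

B: So N6 moves from C3 to C8. What do the reacting atoms look like at the saddle point?

A: They form a ring of four atoms: N6, C3, C9 and C8.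

B: Where do the geometries come from?

A: The saddle point and the minima on both sides were optimised at B3LYP-D3(BJ)/def2-SVP; every other level is a single point on those geometries. The convention for the energies: unless something else is named, an energy here is an electronic energy at B3LYP-D3(BJ)/def2-SVP in the gas phase, and a barrier is counted from the minimum at the reactant end of the path.

B: How high is the barrier, and how high does the product end lie?

A: For the climb the calculation finds a barrier of 99.0 kcal/mol in electronic energy above the minimum at the reactant end of the path at B3LYP-D3(BJ)/def2-SVP in the gas phase. Between the ends stands a 62.1 kcal/mol reaction energy in electronic energy between the minima at the two ends of the path at B3LYP-D3(BJ)/def2-SVP in the gas phase.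

B: What does the dispersion term contribute?

A: Leaving it out gives a barrier of 98.6 kcal/mol in electronic energy above the minimum at the reactant end of the path at B3LYP/def2-SVP//B3LYP-D3(BJ)/def2-SVP in the gas phase. At B3LYP-D3(BJ)/def2-SVP, in electronic energy, the D3(BJ) dispersion term moves the barrier, counted from the minimum at the reactant end of the path, by 0.4 kcal/mol, which counts as about the same. The ends are then separated by a 61.4 kcal/mol reaction energy in electronic energy between the minima at the two ends of the path at B3LYP/def2-SVP//B3LYP-D3(BJ)/def2-SVP in the gas phase.

B: Next level?

A: The single points yield a barrier of 98.7 kcal/mol in electronic energy above the minimum at the reactant end of the path at M06-2X/def2-TZVP//B3LYP-D3(BJ)/def2-SVP in the gas phase. In electronic energy in the gas phase, the change from B3LYP-D3(BJ)/def2-SVP to M06-2X/def2-TZVP//B3LYP-D3(BJ)/def2-SVP moves the barrier, counted from the minimum at the reactant end of the path, by 0.3 kcal/mol, which counts as about the same. For the two ends this level has a 54.2 kcal/mol reaction energy in electronic energy between the minima at the two ends of the path at M06-2X/def2-TZVP//B3LYP-D3(BJ)/def2-SVP in the gas phase.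

B: And the remaining one?

A: There the computed values are a barrier of 96.9 kcal/mol in electronic energy above the minimum at the reactant end of the path at ωB97M-V/def2-TZVP//B3LYP-D3(BJ)/def2-SVP in the gas phase and a 55.6 kcal/mol reaction energy in electronic energy between the minima at the two ends of the path at ωB97M-V/def2-TZVP//B3LYP-D3(BJ)/def2-SVP in the gas phase.

B: How does that barrier stand against the geometry's own level?

A: In electronic energy in the gas phase, the change from B3LYP-D3(BJ)/def2-SVP to ωB97M-V/def2-TZVP//B3LYP-D3(BJ)/def2-SVP lowers the barrier, counted from the minimum at the reactant end of the path, by 2.1 kcal/mol.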